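Which bonds change in `Fc1cc(F)cc([C:5](/[CH:4]=[CH:7]\[CH:2]=[CH2:9])=[O:6])c1>>Fc1cc(F)cc([C:5]2=[CH:4][CH:7]=[CH:2][CH2:9][O:6]2)c1`, how high is the barrier, and how far does that figure differ from one setting of the calculation to another?

C9-O6 has to be made, and it is the one new bond of the step: the terminal methylene carbon C9 joins the carbonyl oxygen O6. Nothing breaks outright. The remaining changes are changes of order along the chain. C5-O6 drops to a single bond, C4-C5 rises to a double bond, C7-C4 drops to a single bond, C2-C7 rises to a double bond, and C9-C2 drops to a single bond.

Read from O6 to C9, the reactant chain runs through C5, C4, C7 and C2 with five links, and three of them are double: C5-O6, C7-C4 and C9-C2. Read round the ring, the product has six links among the same atoms, and two of them are double: C4-C5 and C2-C7. So every link of the chain changes its order, and the two ends of the chain are joined. C7-C4 is drawn cis, with C5 and C2 on the same side of it.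

No hydrogen moves: C4, C7 and C2 carry one hydrogen on both sides of the arrow, and C9 carries two. The aryl ring, with its two fluorine atoms meta to the ring carbon that bears C5, stays attached to C5, and none of its bonds stands among those that change. C5 begins as a ketone carbon and ends as a ring carbon bearing the aryl group, single-bonded to O6 and double-bonded to C4. O6 ends with two single bonds, to C5 and C9. The product ring has six members, O6, C5, C4, C7, C2 and C9. Reactant and product are isomers.

Energies are electronic, at B3LYP-D3(BJ)/def2-SVP; the barrier is counted from the minimum at the reactant end of the path; each number in a solvent rests on single points at the gas-phase geometries and is set against the gas phase; 0.5 kcal/mol or less counts as about the same. The height in question is that of the saddle point between the open chain and the closed product. The calculation finds a barrier of 16.7 kcal/mol in the gas phase for this ring closure. In the conductor-like model acetonitrile raises the barrier by 0.5 kcal/mol and toluene raises it by 0.2 kcal/mol: both count as about the same as in the gas phase. In SMD acetonitrile lowers the barrier by 0.1 kcal/mol and toluene lowers it by 0.3 kcal/mol: both count as about the same as in the gas phase. For acetonitrile SMD leaves the barrier 0.6 kcal/mol below the conductor-like model's, the larger of the two gaps between the models. Charges are IAO charges. The labelled atoms are the carbonyl oxygen O6 and the chain carbons C5, C4, C7, C2 and C9, and at them C9-O6 forms, C5-O6, C7-C4 and C9-C2 drop to single bonds, and C4-C5 and C2-C7 rise to double bonds. Signs aside, the labelled atoms bear about as much charge at the transition state as at the reactant end of the path. Take 100 steps computed alike whose labelled atoms bear about as much charge, signs aside, at the transition state: acetonitrile in the conductor-like model lowers the barrier in 48 of them, leaves it about the same in 35 and raises it in 17; this step is among the 35 with about the same barrier; in SMD acetonitrile leaves this step's barrier about the same.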